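`CC[CH:2]=[N+:7]=[N-:3].C[C:5]#[C:8]C1CCC1`

Five atoms make up the ring in which the bonds change, C2, N7, N3, C5 and C8, and you can pick out each of them in the reaction as drawn: `CC[CH:2]=[N+:7]=[N-:3].C[C:5]#[C:8]C1CCC1>>CC[C@H:2]1[N:7]=[N:3][C:5](C)=[C:8]1C1CCC1`. The step drawn here, read from left to right, is a 1,3-dipolar cycloaddition of a diazo compound to an alkyne.

Take the left side atom by atom. In the diazo compound, C2 carries an ethyl group and one hydrogen and is joined by a double bond to N7. N7 bears the positive formal charge, and N3, at the end of the chain, bears the negative one. In the alkyne, C5 carries a methyl group and C8 a cyclobutyl group, and the two are joined by a triple bond.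

Now go to the right side. You see a five-membered ring, closed by two new bonds: C2-C8 forms, and N3-C5 forms. Read the old bonds of the ring as well. C2-N7 drops to a single bond. C8-C5 is triple on the left and double on the right. N7-N3 is drawn double on both sides, and on the right N7 and N3 carry no formal charge. C2, with its hydrogen, its ethyl group, N7 and C8, is drawn as a stereocentre.

That much the drawing tells you. The rest comes from the calculation, and you need its setting in hand. The setting, unless another is named: electronic energy, B3LYP-D3(BJ)/def2-SVP, the gas phase, with a barrier measured from the complex of the two partners. The bond orders are of Wiberg's kind, in the IAO basis and the charges are IAO charges.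

Walk along the path from the reactant end. Look at C2 and C8, then at N3 and C5, the atoms of the two new bonds. 26% of the way along the stretch of the path in which the bonds change, the electronic energy at B3LYP-D3(BJ)/def2-SVP in the gas phase lies 17.8 kcal/mol above the complex of the two partners; C2-C8 measures 2.34 Å (bond order 0.22), N3-C5 measures 2.39 Å (0.18).

Where does the transition state lie? 32% of the stretch of the path in which the bonds change lies before the transition state.

And how high is it? You get a barrier of 18.2 kcal/mol at B3LYP-D3(BJ)/def2-SVP in the gas phase, in electronic energy, above the complex of the two partners. Beside it stands a barrier of 20.0 kcal/mol at ωB97M-V/def2-TZVP//B3LYP-D3(BJ)/def2-SVP in the gas phase, in electronic energy, above the complex of the two partners.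

How far have the two forming bonds come at that saddle point? The two forming bonds have made 26% of their change in bond order at the transition state, on average: by that measure (under 40% early, over 60% late) it is early; where it lies on the way, in per cent of the stretch, is another measure. As for the course of the reaction, along the path the bonds change in one stage.

Pass the transition state and return to C2-C8 and N3-C5. 96% of the way along the stretch of the path in which the bonds change, the electronic energy at B3LYP-D3(BJ)/def2-SVP in the gas phase lies 34.0 kcal/mol below the complex of the two partners; C2-C8 measures 1.59 Å (bond order 0.96), N3-C5 measures 1.57 Å (0.97). From the point at 96% of that stretch the energy has 15.2 kcal/mol yet to fall to the minimum at the product end of the path. The step has a reaction energy of -49.2 kcal/mol at B3LYP-D3(BJ)/def2-SVP in the gas phase, in electronic energy, between the minima at the two ends of the path.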